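Both reactions join the same aldehyde, `O=CCC(F)F`, to a five-membered carbon ring that holds two double bonds, and both draw the same bond changes. The methyl case is written out as `C[C:6]1=[CH:1][CH:9]=[CH:8]C1.FC(F)C[CH:5]=[O:7]>>C[C@:6]12C[C@H:8]([CH:9]=[CH:1]1)[O:7][C@@H:5]2CC(F)F`. Reading the labels, C6 of the ring bonds to C5, the aldehyde carbon, and C8 at the other end of the diene bonds to O7, the aldehyde oxygen. Those are the two bonds that form. C1-C9 rises to a double bond, C6-C1 and C9-C8 each drop to a single bond, and C5-O7 drops to a single bond. The product of the methyl case is `C[C@@:6]12[CH:1]=[CH:9][C@@H:8](C1)[O:7][C@@H:5]2CC(F)F`, a bridged bicycle: C6 and C8 are the bridgeheads, linked by the ring's methylene carbon, by C1 and C9, and by O7 and C5. In both cases the reacting atoms form a ring of six atoms at the transition state, and the shape is endo.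

One thing differs: the group on C6. One diene is `C[C:6]1=[CH:1][CH:9]=[CH:8]C1`, with a methyl group there, and the other is `CO[C:6]1=[CH:1][CH:9]=[CH:8]C1`, with a methoxy group there. The varied group therefore sits directly on an atom that takes on a new bond, and it stays on that atom in the product. As a synthetic chemist I want to know three things. What does the swap do to the barrier? What happens at the two new bonds and at C6? Where does each reaction end?

Here the level is ωB97M-V/def2-TZVP//B3LYP-D3(BJ)/def2-SVP in the gas phase, energies are told in electronic energy and a barrier is measured from the separated molecules, save where something else is named. In the calculation, going from the methyl member to the methoxy member raises the barrier in electronic energy above the separated molecules at ωB97M-V/def2-TZVP//B3LYP-D3(BJ)/def2-SVP in the gas phase by 2.0 kcal/mol, from 18.9 kcal/mol to 20.9 kcal/mol.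

Now the transition states, beginning with C6-C5, the new bond on the atom that carries the group, and then C8-O7 at the other end of the diene. Bond orders are Wiberg bond orders in the IAO basis and charges are IAO charges, at B3LYP-D3(BJ)/def2-SVP. How long are these two bonds in each member, and what sits on the atoms they join? The two members are about the same in the C6-C5 distance, the C8-O7 distance, the charge on C8, the charge on C5 and the charge on O7, all at the transition state.

That leaves the atom carrying the group. What charge does C6 have in each member? The charge on C6 at the transition state of the methoxy member, 0.19 e, is more positive than that at the transition state of the methyl member, 0.01 e.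

Which of the two new bonds has come further? C6-C5 is further along than C8-O7 at the transition state of the methyl member. And where along the path does the saddle point stand? The transition state is central in both members.

Where does each reaction end up once the bicycle is closed? The reaction energy in electronic energy between the separate, relaxed molecules of the two sides at ωB97M-V/def2-TZVP//B3LYP-D3(BJ)/def2-SVP in the gas phase for the methyl member, -14.6 kcal/mol, is lower than that for the methoxy member, -10.4 kcal/mol.

Back to the barrier once again, this time from the calculation that supplied the geometries: the barrier in electronic energy above the separated molecules at B3LYP-D3(BJ)/def2-SVP in the gas phase for the methoxy member, 17.5 kcal/mol, is higher than that for the methyl member, 14.5 kcal/mol.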